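Let us put the step on the board, with one bond to make and one to break: `CCCCCC[C@H]([C@@H](O)C)n1c(O)nc2c(nc[n:2]c12)N.C=C[CH2:6][Br:1]>>c1(c2nc(O)n(c2[n+:2]([CH2:6]C=C)cn1)[C@H](CCCCCC)[C@H](C)O)N.[Br-:1]`. N2-C6 forms and C6-Br1 breaks. N2 stands in the substrate between two ring carbons and bears no substituent. C6 is the methylene carbon of the allyl bromide, bonded to Br1 and to a carbon of the vinyl group. In the product C6 is bonded to N2, N2 carries a formal positive charge, and Br1 stands alone as bromide. The change drawn is a displacement of halide from an alkyl halide by the ring nitrogen of a pyridine-type ring.

How high is the barrier of this step? And which number do we mean when we say the barrier: in which kind of energy, and counted from which zero?

We fix one convention for the board: gas-phase electronic energy is meant, counted from the separated molecules, where nothing else is named. Behind both energies and geometries stands OrbMol v2, which is a neural network potential. In that reading the calculation gives the step a barrier of 27.7 kcal/mol above the separated molecules, in electronic energy. The barrier rests on a single starting conformer.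

The treatment of low modes after Grimme places each vibration's entropy between that of a harmonic oscillator and that of a free rotor, closer to the rotor the softer the vibration, and it leaves zero-point energy and enthalpy harmonic. Where does the barrier stand then? On the scale of free energy (298 K and 1 atm, low modes treated after Grimme), the barrier from the separate molecules stands 14.0 kcal/mol above its value in electronic energy. The step now carries a barrier of 41.7 kcal/mol above the separated molecules, in free energy.

Now the zero. Two partners give us two places to count from: the molecules apart, and the two of them held together in a minimum of their own. How far apart do these two zeros lie? From the two partners' complex the electronic barrier is 7.4 kcal/mol higher than from the isolated molecules. The same saddle point then shows a barrier of 35.1 kcal/mol above the partners' complex, in electronic energy. Beside it stands a barrier of 35.6 kcal/mol above the complex of the two partners, in free energy. The potential approximates ωB97M-V with def2-TZVPD.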